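`Br[C:2]([CH:6]=[CH2:5])=[CH2:4].O=[N+]([O-])/[CH:9]=[CH:8]/C(F)(F)F`

The ring in which the bonds change has six atoms, C4, C2, C6 and C5 from one molecule and C9 and C8 from the other, in the step `Br[C:2]([CH:6]=[CH2:5])=[CH2:4].O=[N+]([O-])/[CH:9]=[CH:8]/C(F)(F)F>>O=[N+]([O-])[C@H:9]1[CH2:5][CH:6]=[C:2](Br)[CH2:4][C@@H:8]1C(F)(F)F`. As drawn, from left to right, this step is a Diels-Alder reaction. C5-C9 and C4-C8 are the new bonds. C6-C2 rises to a double bond, while C5-C6, C2-C4 and C9-C8 each drop to a single bond. The bromine stands on C2, the nitro group on C9 and the trifluoromethyl group on C8. The transition state has the endo shape, with the nitro group as the reference group.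

Three things stay open about this saddle point. How high is it? From which starting point is that height counted? How far does the number move when the level or the surrounding medium changes?

Take the height first. Here the level is ωB97M-V/def2-TZVP//B3LYP-D3(BJ)/def2-SVP in the gas phase, energies are told in electronic energy and a barrier is measured from the separated molecules, save where something else is named. The step then has a barrier that comes to 12.7 kcal/mol in electronic energy above the separated molecules at ωB97M-V/def2-TZVP//B3LYP-D3(BJ)/def2-SVP in the gas phase.

Which zero lies beneath that figure? The separated molecules are one starting point, and the complex of the two partners is another. The same saddle point also carries a barrier that comes to 16.1 kcal/mol in electronic energy above the complex of the two partners at ωB97M-V/def2-TZVP//B3LYP-D3(BJ)/def2-SVP in the gas phase.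

How far apart do the two zeros lie at the level of the geometries? The starting figure there is a barrier that comes to 5.0 kcal/mol in electronic energy above the separated molecules at B3LYP-D3(BJ)/def2-SVP in the gas phase. Counted from the complex of the two partners the barrier in electronic energy at B3LYP-D3(BJ)/def2-SVP in the gas phase is 5.4 kcal/mol higher than counted from the separated molecules. One caution: in a basis of this size each partner borrows the other's basis functions once the two are close, which lowers the complex and the transition state by a few kcal/mol against the separated molecules (basis-set superposition).

What does the number do when the geometries stay and the energy is taken at other levels? The barrier in electronic energy above the separated molecules in the gas phase, always with the saddle point and the minima on both sides as optimised at B3LYP-D3(BJ)/def2-SVP, comes to 5.0 kcal/mol at B3LYP-D3(BJ)/def2-SVP, 10.2 kcal/mol at B3LYP-D3(BJ)/def2-TZVP, 11.5 kcal/mol at M06-2X/def2-TZVP, 14.2 kcal/mol at ωB97X-D/def2-TZVP and 12.7 kcal/mol at ωB97M-V/def2-TZVP. Against the level of the geometries, from B3LYP-D3(BJ)/def2-SVP to B3LYP-D3(BJ)/def2-TZVP//B3LYP-D3(BJ)/def2-SVP the barrier, counted from the separated molecules, rises by 5.2 kcal/mol; both barriers are in electronic energy in the gas phase. Beside that shift stands the next one: from B3LYP-D3(BJ)/def2-SVP to M06-2X/def2-TZVP//B3LYP-D3(BJ)/def2-SVP the barrier, counted from the separated molecules, rises by 6.5 kcal/mol; both barriers are in electronic energy in the gas phase. The third shift on these geometries completes the comparison: from B3LYP-D3(BJ)/def2-SVP to ωB97X-D/def2-TZVP//B3LYP-D3(BJ)/def2-SVP the barrier, counted from the separated molecules, rises by 9.2 kcal/mol; both barriers are in electronic energy in the gas phase.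

What does a surrounding medium do to the count? Going from the gas phase to a conductor-like polarizable continuum model of acetonitrile at B3LYP-D3(BJ)/def2-SVP, in electronic energy, moves the barrier, counted from the separated molecules, by 0.3 kcal/mol: the two values count as about the same. Another case stands beside it: going from the gas phase to the SMD (solvation model based on density) continuum model of acetonitrile at B3LYP-D3(BJ)/def2-SVP, in electronic energy, moves the barrier, counted from the separated molecules, by 0.9 kcal/mol: the two values count as about the same. The second solvent comes next: going from the gas phase to a conductor-like polarizable continuum model of toluene at B3LYP-D3(BJ)/def2-SVP, in electronic energy, moves the barrier, counted from the separated molecules, by 0.1 kcal/mol: the two values count as about the same. One case remains: going from the gas phase to the SMD (solvation model based on density) continuum model of toluene at B3LYP-D3(BJ)/def2-SVP, in electronic energy, moves the barrier, counted from the separated molecules, by 0.1 kcal/mol: the two values count as about the same.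

Where does the step lead? Its product is `O=[N+]([O-])[C@H:9]1[CH2:5][CH:6]=[C:2](Br)[CH2:4][C@@H:8]1C(F)(F)F`, a six-membered ring with the bromine on C2. The path ends with a -50.6 kcal/mol reaction energy in electronic energy between the minima at the two ends of the path at B3LYP-D3(BJ)/def2-SVP in the gas phase. The step has a -51.7 kcal/mol reaction energy in electronic energy between the minima at the two ends of the path at ωB97M-V/def2-TZVP//B3LYP-D3(BJ)/def2-SVP in the gas phase.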